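Let us start with what stands on the board. The reactant is `CNN(CC=O)NC`, with labels `CN[N:1]([NH:5]C)[CH2:6][CH:2]=O`. The central nitrogen N1 carries three things: two methylamino groups, one of them through N5, and the methylene carbon C6. C6 in turn is bonded to the aldehyde carbon C2. So N5 and C2 are both one atom away from the N1-C6 pair, on opposite ends of it.

The products are `C[NH:5][CH:2]=O` and `[CH2:6]=[N:1]NC`. We read the bookkeeping from the drawings. N5-C2 forms, which puts the methylamino nitrogen onto the aldehyde carbon and makes a formamide. C6-C2 breaks, and N1-N5 breaks. C6-N1 rises to a double bond, and that fragment leaves with the second methylamino group still attached to N1. At the saddle point the reacting atoms N1, N5, C2 and C6 form a ring of four atoms.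

That much comes from the structures. How high is the climb to a saddle point of this shape? And how much does the answer move when we keep the geometries and change the level? Before any energy goes on the board we fix the convention: barriers are counted from the minimum at the reactant end of the path; unless something else is named they are given in electronic energy, in the gas phase, at B3LYP-D3(BJ)/def2-SVP.

For the geometry's own level the calculation gives a 29.9 kcal/mol barrier in electronic energy above the minimum at the reactant end of the path at B3LYP-D3(BJ)/def2-SVP in the gas phase. Across the step it gives a -37.5 kcal/mol reaction energy in electronic energy between the minima at the two ends of the path at B3LYP-D3(BJ)/def2-SVP in the gas phase.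

Now we move down the board, one name after another. The calculation gives a 30.1 kcal/mol barrier in electronic energy above the minimum at the reactant end of the path at B3LYP/def2-SVP//B3LYP-D3(BJ)/def2-SVP in the gas phase. Set against our starting value, going from B3LYP-D3(BJ)/def2-SVP to B3LYP/def2-SVP//B3LYP-D3(BJ)/def2-SVP, in electronic energy in the gas phase, moves the barrier, counted from the minimum at the reactant end of the path, by 0.2 kcal/mol, which counts as about the same. The reaction energy there comes out as a -38.5 kcal/mol reaction energy in electronic energy between the minima at the two ends of the path at B3LYP/def2-SVP//B3LYP-D3(BJ)/def2-SVP in the gas phase.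

Next in line, the calculation gives a 37.7 kcal/mol barrier in electronic energy above the minimum at the reactant end of the path at M06-2X/def2-TZVP//B3LYP-D3(BJ)/def2-SVP in the gas phase. On the same comparison, going from B3LYP-D3(BJ)/def2-SVP to M06-2X/def2-TZVP//B3LYP-D3(BJ)/def2-SVP, in electronic energy in the gas phase, raises the barrier, counted from the minimum at the reactant end of the path, by 7.9 kcal/mol. For the whole step we get a -32.4 kcal/mol reaction energy in electronic energy between the minima at the two ends of the path at M06-2X/def2-TZVP//B3LYP-D3(BJ)/def2-SVP in the gas phase.

One level remains, and for it the calculation gives a 36.9 kcal/mol barrier in electronic energy above the minimum at the reactant end of the path at ωB97M-V/def2-TZVP//B3LYP-D3(BJ)/def2-SVP in the gas phase. Its value for the whole step is a -31.5 kcal/mol reaction energy in electronic energy between the minima at the two ends of the path at ωB97M-V/def2-TZVP//B3LYP-D3(BJ)/def2-SVP in the gas phase. As for the shift, going from B3LYP-D3(BJ)/def2-SVP to ωB97M-V/def2-TZVP//B3LYP-D3(BJ)/def2-SVP, in electronic energy in the gas phase, raises the barrier, counted from the minimum at the reactant end of the path, by 7.0 kcal/mol.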